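Exam question: trace, bond by bond along its path, the step in which a six-membered ring of four nitrogens and two carbons takes up an alkyne.

The step as drawn is `COC(=O)[c:3]1[n:2][n:1][cH:9][n:7][n:5]1.CO[C:4]#[CH:10]>>COC(=O)[C@@:3]12[N:2]=[N:1][C@@H:9]([N:7]=[N:5]1)[CH:10]=[C:4]2OC`. The step drawn here, read from left to right, is a Diels-Alder reaction of an azine with an alkyne.

At the reactant end, the ring runs C3, N2, N1, C9, N7, N5 and closes back to C3. C3 carries the ester group and C9 carries a hydrogen. In the alkyne, C4 carries the methoxy group, C10 carries a hydrogen, and the two are joined by a triple bond.

Two bonds form, C3-C4 and C9-C10. C3-C4 joins the two carbons that carry substituents, and C9-C10 joins the two carbons that carry hydrogen. C3 and C9 each end up bonded to four atoms. The product is a bridged bicyclic molecule, and each of its rings has six members. In the product, C4-C10 is a double bond, C3-N2, C3-N5, N1-C9 and N7-C9 are single bonds, and N2-N1 and N5-N7 are double bonds.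

Three things are open: the place of the transition state, the height of the barrier, and the sequence of the two forming bonds. Throughout, energies are given in electronic energy at B3LYP-D3(BJ)/def2-SVP in the gas phase and a barrier is counted from the complex of the two partners, unless something else is named. For the bonds, the bond orders are of Wiberg's kind, in the IAO basis.

The atoms to look at are C3, C4, C9 and C10. 3% into the stretch of the path in which the bonds change, the electronic energy at B3LYP-D3(BJ)/def2-SVP in the gas phase stands at 7.7 kcal/mol above the complex of the two partners; C3-C4 is 2.86 Å long (bond order 0.03), C9-C10 is 2.46 Å long (0.09). The path has a single stage.

Where does the transition state lie? The transition state comes at 33% of the stretch of the path in which the bonds change.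

How far have the two forming bonds come at that point? At the transition state the two forming bonds stand, on average, at 28% of their change in bond order; under 40% counts as early and over 60% as late, so it is early; the per cent of the stretch measures something else, the place on the way.

How high is the barrier? The calculation gives a barrier that comes to 15.8 kcal/mol above the complex of the two partners, in electronic energy at B3LYP-D3(BJ)/def2-SVP in the gas phase. Beside it stands a barrier that comes to 20.1 kcal/mol above the complex of the two partners, in electronic energy at ωB97M-V/def2-TZVP//B3LYP-D3(BJ)/def2-SVP in the gas phase.

Do C3-C4 and C9-C10 change together or one after the other? Along the path C3-C4 lags behind C9-C10. Along the stretch, C9-C10 has made half of its change by 36% of the stretch of the path in which the bonds change, and C3-C4 has made half of its change by 70% of that stretch.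

Now return to C3-C4 and C9-C10 on the far side of the transition state. 51% into the stretch of the path in which the bonds change, the electronic energy at B3LYP-D3(BJ)/def2-SVP in the gas phase stands at 10.4 kcal/mol above the complex of the two partners; C3-C4 is 2.45 Å long (bond order 0.26), C9-C10 is 1.68 Å long (0.78). The path goes on beyond the point at 51% of that stretch: the energy there is still 46.6 kcal/mol above the minimum at the product end of the path. The step as a whole comes with a reaction energy that comes to -36.2 kcal/mol between the minima at the two ends of the path, in electronic energy at B3LYP-D3(BJ)/def2-SVP in the gas phase.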